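`C[CH:9](C)[C:2](O)(C[C:1](N)=[O:7])[OH:5]`

Which atoms take part, and in what ring? At the saddle point the reacting atoms C1, O7, H5, O5, C2 and C9 form a ring of six. The step is `C[CH:9](C)[C:2](O)(C[C:1](N)=[O:7])[OH:5]>>C[CH:9](C)[C:1](N)(C[C:2](O)=[O:5])[OH:7]`. In the reactant `C[CH:9](C)[C:2](O)([OH:5])C[C:1](N)=[O:7]` the isopropyl carbon C9 sits on C2, which also carries two hydroxyl groups, one of them O5 with its hydrogen H5. One methylene group away stands the amide carbon C1 with its carbonyl oxygen O7. In the product `C[CH:9](C)[C:1](N)([OH:7])C[C:2](=[O:5])O` the isopropyl group stands on C1.

What has to happen to the bonds? C2-C9 breaks and C9-C1 forms, which moves the isopropyl group from one carbon to the other. O5-H5 breaks and O7-H5 forms, which hands the hydrogen across. C2-O5 rises to a double bond, leaving a carboxylic acid group at C2. C1-O7 drops to a single bond, leaving C1 with an amino group and a hydroxyl group.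

How high is the saddle point of such an exchange, and how does that number depend on the level at which the energy is taken? A convention has to be fixed before any energy is quoted: unless something else is named, an energy here is an electronic energy at B3LYP-D3(BJ)/def2-SVP in the gas phase, and a barrier is counted from the minimum at the reactant end of the path. The saddle point and the minima on both sides were optimised at B3LYP-D3(BJ)/def2-SVP; every other level is a single point on those structures.

What does leaving out the dispersion correction do? The computed reply is that in electronic energy in the gas phase, the change from B3LYP-D3(BJ)/def2-SVP to B3LYP/def2-SVP//B3LYP-D3(BJ)/def2-SVP raises the barrier, counted from the minimum at the reactant end of the path, by 1.8 kcal/mol. What does the next level do? Here, in electronic energy in the gas phase, the change from B3LYP-D3(BJ)/def2-SVP to M06-2X/def2-TZVP//B3LYP-D3(BJ)/def2-SVP raises the barrier, counted from the minimum at the reactant end of the path, by 7.6 kcal/mol. And the remaining one? For it, in electronic energy in the gas phase, the change from B3LYP-D3(BJ)/def2-SVP to ωB97M-V/def2-TZVP//B3LYP-D3(BJ)/def2-SVP raises the barrier, counted from the minimum at the reactant end of the path, by 7.8 kcal/mol.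

What, then, are the barriers themselves, level by level? Keeping the structures of the saddle point and of the minima on both sides as B3LYP-D3(BJ)/def2-SVP gave them, the barrier in electronic energy above the minimum at the reactant end of the path in the gas phase is 63.0 kcal/mol at B3LYP-D3(BJ)/def2-SVP, 64.8 kcal/mol at B3LYP/def2-SVP, 70.6 kcal/mol at M06-2X/def2-TZVP and 70.8 kcal/mol at ωB97M-V/def2-TZVP.

Where does the product end of the path lie relative to the reactant end? At the geometry's own level the calculation finds a reaction energy of 5.1 kcal/mol in electronic energy between the minima at the two ends of the path at B3LYP-D3(BJ)/def2-SVP in the gas phase. The single points then give a reaction energy of 5.3 kcal/mol in electronic energy between the minima at the two ends of the path at B3LYP/def2-SVP//B3LYP-D3(BJ)/def2-SVP in the gas phase. Next comes a reaction energy of 3.7 kcal/mol in electronic energy between the minima at the two ends of the path at M06-2X/def2-TZVP//B3LYP-D3(BJ)/def2-SVP in the gas phase. The list closes with a reaction energy of 3.4 kcal/mol in electronic energy between the minima at the two ends of the path at ωB97M-V/def2-TZVP//B3LYP-D3(BJ)/def2-SVP in the gas phase.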